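`COC[C:7](COC)=[C:4]=O.[CH:1]#[CH:6]`

Start with what you can read off the drawing: C7 of the ketene carries two methoxymethyl groups, each joined through its methylene carbon with the ether oxygen on that methylene, while the alkyne carbons C1 and C6 carry one hydrogen each: `COC[C:7](COC)=[C:4]=O.[CH:1]#[CH:6]>>COC[C:7]1(COC)[C:4](=O)[CH:1]=[CH:6]1`.

As drawn, from left to right, this step is a [2+2] cycloaddition of a ketene with an alkyne to a cyclobutenone.

What stands on the left? Two separate molecules. One is the ketene `COC[C:7](=[C:4]=O)COC`, where C7 is double-bonded to C4 and C4 is double-bonded to oxygen. The other is ethyne `[CH:1]#[CH:6]`, with a triple bond between C1 and C6. The two ends of ethyne are alike as drawn: C1 and C6 differ by their labels alone.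

And on the right? One molecule, the cyclobutenone `COCC1(COC)C=CC1=O`, which holds a four-membered ring.

Which bonds are new? Two bonds form, C7-C6 and C4-C1. Which are gone? No pair of bonded atoms comes apart, but each multiple bond that takes part gives one bond up. C7-C4 drops to a single bond. C1-C6, a triple bond on the left, is a double bond on the right.

What has each reacting atom become? C4 is now the carbonyl carbon of the ring, C7 is a quaternary ring carbon with no hydrogen, and C1 and C6 are the two alkene carbons of the ring.

Everything here is at B3LYP-D3(BJ)/def2-SVP in the gas phase, the geometries and harmonic frequencies too; each reaction energy is the difference between the separate, relaxed molecules of the two sides: what the product side has, less what the reactant side has; throughout this class two molecules become one.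

This step's reaction energy: -44.3 kcal/mol in electronic energy, -40.0 kcal/mol with zero-point energy; the correction is +4.3 kcal/mol.

Every vibration keeps some energy even at absolute zero, its zero-point energy; two molecules end as one, so free motion has turned into further vibrations, and the product side holds more zero-point energy.

Taking every class together, over 22,029 computed steps in which two molecules become one, none larger than 28 non-hydrogen atoms, the median of the corrections is +4.5 kcal/mol and four in five fall between +3.4 kcal/mol and +5.6 kcal/mol; for a similar step of a class not counted here: add 4.5 kcal/mol to its electronic reaction energy; margin 1.1 kcal/mol. That margin comes from the classes counted, most of them cycloadditions, and holds less often outside them.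

Narrowed to this class (76 counted steps) the median correction is +4.0 kcal/mol and four in five fall between +3.5 kcal/mol and +5.2 kcal/mol; this step lies inside that range.

On a further step of the class the estimate of the reaction energy with zero-point energy is its electronic reaction energy plus 4.0 kcal/mol, give or take 1.2 kcal/mol (how far that range reaches from its median); both margins are on the correction between the two kinds of energy, neither on the level's own error.

Here the rule by the count of molecules yields -39.8 kcal/mol and the calculation -40.0 kcal/mol: a gap of 0.2 kcal/mol, inside that rule's margin of 1.1 kcal/mol.

By the class's median, -44.3 kcal/mol plus 4.0 kcal/mol, the estimate for this step is -40.3 kcal/mol: a gap of 0.3 kcal/mol to the computed -40.0 kcal/mol, inside the class's margin of 1.2 kcal/mol; of the two the rule by the count of molecules lands nearer.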